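`C[C:9]1(C)[S:4][CH:8]=[CH:2][CH:1]=[C:5]1c1ccccn1`

Thiopyran opening, notes to self. Start with the drawing. C9 carries two methyl groups and is bonded to S4 and C5. C5 carries a pyridyl group, joined through the carbon next to the pyridine nitrogen, and has a double bond to C1. On its other side S4 is bonded to C8, which bears one hydrogen and has a double bond to C2. The ring as drawn has six atoms.

The reaction as drawn: `C[C:9]1(C)[S:4][CH:8]=[CH:2][CH:1]=[C:5]1c1ccccn1>>C[C:9](C)=[C:5](c1ccccn1)/[CH:1]=[CH:2]\[CH:8]=[S:4]`.

As drawn, from left to right, this step is a six-electron ring opening of a 2H-thiopyran, in which the bond from sulfur to the saturated ring carbon breaks, to an open-chain thiocarbonyl compound with a cis middle double bond.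

Reading both sides: S4-C9 breaks, and S4-C8, C9-C5 and C1-C2 each rise to a double bond. C5-C1 and C2-C8 each drop to a single bond.

From the structures one would expect the opening to be uphill. The forecaster reasoned that a real sigma bond would be traded for a weak carbon-sulfur double bond, because sulfur and carbon p orbitals should overlap poorly. It reasoned that the two methyl groups should gain from sitting on an alkene and that the pyridyl group should conjugate with a longer triene. The forecaster concluded that the product should lie above the reactant. The forecaster assumed that the reverse closure would be easy and that adding its barrier to the reaction energy should give the forward barrier. It also thought that the two methyl groups would weaken the breaking bond and that the pyridyl group would help the developing conjugation. The forecaster judged that these two effects should shade the estimate down slightly.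

Now the climb itself. Energies are given in electronic energy at ωB97M-V/def2-TZVP//B3LYP-D3(BJ)/def2-SVP in the gas phase and a barrier is counted from the reactant at its lowest located minimum, unless something else is named. The calculation gives a 31.4 kcal/mol barrier in electronic energy above the reactant at its lowest located minimum at ωB97M-V/def2-TZVP//B3LYP-D3(BJ)/def2-SVP in the gas phase. The blind forecast of 31.0 kcal/mol for the barrier in electronic energy above the reactant at its lowest located minimum at ωB97M-V/def2-TZVP//B3LYP-D3(BJ)/def2-SVP in the gas phase turned out 0.4 kcal/mol too low, which counts as a hit.

Next, the kind of energy. With zero-point energy included, the step shows a 30.0 kcal/mol barrier in electronic energy with zero-point energy above the reactant at its lowest located minimum at ωB97M-V/def2-TZVP//B3LYP-D3(BJ)/def2-SVP in the gas phase. Enthalpy gives a 30.1 kcal/mol barrier in enthalpy above the reactant at its lowest located minimum at ωB97M-V/def2-TZVP//B3LYP-D3(BJ)/def2-SVP in the gas phase. Harmonic free energy comes out as a 29.7 kcal/mol barrier in free energy (harmonic, 1 atm) above the reactant at its lowest located minimum at ωB97M-V/def2-TZVP//B3LYP-D3(BJ)/def2-SVP in the gas phase.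

The treatment of low modes after Grimme gives each vibration an entropy between that of a harmonic oscillator and that of a free rotor, closer to the rotor the softer the vibration, while zero-point energy and enthalpy stay harmonic. That treatment yields a 29.8 kcal/mol barrier in free energy (low modes after Grimme, 1 atm) above the reactant at its lowest located minimum at ωB97M-V/def2-TZVP//B3LYP-D3(BJ)/def2-SVP in the gas phase.

Then the standard state. The harmonic treatment has a 29.7 kcal/mol barrier in free energy (harmonic, 1 M) above the reactant at its lowest located minimum at ωB97M-V/def2-TZVP//B3LYP-D3(BJ)/def2-SVP in the gas phase. The Grimme treatment has a 29.8 kcal/mol barrier in free energy (low modes after Grimme, 1 M) above the reactant at its lowest located minimum at ωB97M-V/def2-TZVP//B3LYP-D3(BJ)/def2-SVP in the gas phase.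

Now the same geometries under other levels: the barrier in electronic energy above the reactant at its lowest located minimum in the gas phase, always with the saddle point and the minima on both sides as optimised at B3LYP-D3(BJ)/def2-SVP, comes to 24.0 kcal/mol at B3LYP-D3(BJ)/def2-SVP, 22.8 kcal/mol at B3LYP/6-31G(d), 24.0 kcal/mol at B3LYP-D3(BJ)/def2-TZVP, 29.7 kcal/mol at M06-2X/6-31G(d) and 31.4 kcal/mol at ωB97M-V/def2-TZVP. Going through them one at a time, set against B3LYP-D3(BJ)/def2-SVP, B3LYP/6-31G(d)//B3LYP-D3(BJ)/def2-SVP lowers the barrier, counted from the reactant at its lowest located minimum, by 1.2 kcal/mol; both barriers are in electronic energy in the gas phase. Next, set against B3LYP-D3(BJ)/def2-SVP, B3LYP-D3(BJ)/def2-TZVP//B3LYP-D3(BJ)/def2-SVP moves the barrier, counted from the reactant at its lowest located minimum, by 0.0 kcal/mol: the two values count as about the same; both barriers are in electronic energy in the gas phase. And then, set against B3LYP-D3(BJ)/def2-SVP, M06-2X/6-31G(d)//B3LYP-D3(BJ)/def2-SVP raises the barrier, counted from the reactant at its lowest located minimum, by 5.7 kcal/mol; both barriers are in electronic energy in the gas phase.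

Last, where the step leads. The geometry's own level has a reaction energy of 21.3 kcal/mol in electronic energy between the minima at the two ends of the path at B3LYP-D3(BJ)/def2-SVP in the gas phase. The path ends with a reaction energy of 26.1 kcal/mol in electronic energy between the minima at the two ends of the path at ωB97M-V/def2-TZVP//B3LYP-D3(BJ)/def2-SVP in the gas phase. The open chain comes with a reaction energy of 21.1 kcal/mol in electronic energy between the reactant and the product, each at its lowest located minimum at ωB97M-V/def2-TZVP//B3LYP-D3(BJ)/def2-SVP in the gas phase. The blind forecast of 12.0 kcal/mol for the reaction energy in electronic energy between the reactant and the product, each at its lowest located minimum at ωB97M-V/def2-TZVP//B3LYP-D3(BJ)/def2-SVP in the gas phase turned out 9.1 kcal/mol too low.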